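Notes to self on the acetic acid plus formamidine step, starting at the reactant end, where every bond is still as drawn. The whole reaction is `C[C:3](=O)[OH:9].[H]/N=[CH:6]/N>>[H]/N=[C:6](/N)[C:3](C)=O.[OH2:9]`. The acid is `C[C:3](=O)[OH:9]`: C3 is the carbonyl carbon, it carries a methyl group, the carbonyl oxygen and the hydroxyl oxygen O9. The other partner is `[H]/N=[CH:6]/N`: C6 sits between the imine nitrogen and the amino nitrogen and holds one hydrogen, H6. The products are `[H]/N=[C:6](/N)[C:3](C)=O` and water, `[OH2:9]`.

Bookkeeping from the drawings. C3-C6 forms, which hangs the acetyl group on the amidine carbon. O9-H6 forms, which completes the water. C6-H6 breaks. C3-O9 breaks. That makes two bonds formed and two broken, and the reacting atoms C3, O9, H6 and C6 close a ring of four atoms at the transition state.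

Questions to carry along the path. Does everything happen in one go, or is there a stop on the way? Where on the path does the transition state lie? At that point, which bonds have come further than the new carbon-carbon bond? How high is the barrier?

Conventions, so I do not mix things up later: the bond orders are of Wiberg's kind, in the IAO basis. For the energies, the level is B3LYP-D3(BJ)/def2-SVP in the gas phase and the energies are given in electronic energy, unless something else is named; a barrier is counted from the complex of the two partners.

On the overall shape, the path has a single stage.

Now the walk. The thing to look at in the opening part of the stretch is the four-membered arrangement itself: how close C6 stands to C3, how close H6 stands to O9, and what the two old bonds still hold. The computed path says that at 25% of the stretch of the path in which the bonds change the electronic energy at B3LYP-D3(BJ)/def2-SVP in the gas phase is 48.4 kcal/mol above the complex of the two partners, with C3-C6 at 2.26 Å (bond order 0.07), O9-H6 at 1.62 Å (0.06), C6-H6 at 1.07 Å (0.78), C3-O9 at 1.62 Å (0.76).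

Next thing to look for is the top. According to the calculation, the transition state lies at 48% of the stretch of the path in which the bonds change. As for its character, judged by how far the bond changes have come, the transition state is central.

Do the four bonds stand level at the top? For the hydrogen side against the new carbon-carbon bond, C6-H6 is further along than C3-C6 at the transition state. For the hydroxyl side, C3-O9 is further along than C3-C6 at the transition state.

Past the top, what is worth checking is whether H6 already belongs to O9 as water, and what still ties O9 to C3 while C6 comes in. In the calculation, at 75% of the stretch of the path in which the bonds change the electronic energy at B3LYP-D3(BJ)/def2-SVP in the gas phase is 49.1 kcal/mol above the complex of the two partners, with C3-C6 at 1.87 Å (bond order 0.70), O9-H6 at 0.96 Å (0.81), C6-H6 at 1.94 Å (0.04), C3-O9 at 1.95 Å (0.23).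

Last, the height of the top. The path's own level gives a 73.9 kcal/mol barrier in electronic energy above the complex of the two partners at B3LYP-D3(BJ)/def2-SVP in the gas phase. The single point on the same geometry comes out as a 78.2 kcal/mol barrier in electronic energy above the complex of the two partners at ωB97M-V/def2-TZVP//B3LYP-D3(BJ)/def2-SVP in the gas phase.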